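Question: for the fragmentation `N[CH:5]([CH:1]=O)[C:6](=O)[OH:3]>>N[CH:5]=[C:6]=O.O=[CH:1][OH:3]`, how high is the barrier at each of the levels applied to it, and how much does the number move from one level to the next?

Answer. Start from the reactant `N[CH:5]([CH:1]=O)[C:6](=O)[OH:3]`. C5 is a carbon bearing one hydrogen, an amino group, the formyl carbon C1 and the carboxyl carbon C6. C6 carries a carbonyl oxygen and the hydroxyl oxygen O3. The products are `N[CH:5]=[C:6]=O` and `O=[CH:1][OH:3]`. To get there, the hydroxyl group has to change its carbon partner. C6-O3 breaks, and C1-O3 forms. The formyl carbon leaves its old neighbour, so C5-C1 breaks. The drawn single bond C5-C6 rises to a double bond. O3 keeps its hydrogen throughout, and the amino group stays on C5. At the saddle point the reacting atoms C1, O3, C6 and C5 form a ring of four atoms.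

The saddle point and the minima on both sides of it were optimised at B3LYP-D3(BJ)/def2-SVP, and every other level is a single point on those geometries. As for the convention of the energies, what follows is electronic energy at B3LYP-D3(BJ)/def2-SVP in the gas phase wherever nothing else is named, with each barrier counted from the minimum at the reactant end of the path.

What does each level give for the climb? By the calculation, on the geometries optimised at B3LYP-D3(BJ)/def2-SVP, the saddle point's and those of the minima on both sides, the barrier in electronic energy above the minimum at the reactant end of the path in the gas phase comes to 66.0 kcal/mol at B3LYP/def2-SVP, 67.7 kcal/mol at M06-2X/def2-TZVP and 65.3 kcal/mol at B3LYP-D3(BJ)/def2-SVP.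

What does each level give for the energy of the whole step? With the plain functional the calculation gives a reaction energy of 17.8 kcal/mol in electronic energy between the minima at the two ends of the path at B3LYP/def2-SVP//B3LYP-D3(BJ)/def2-SVP in the gas phase. The geometry's own level gives a reaction energy of 19.4 kcal/mol in electronic energy between the minima at the two ends of the path at B3LYP-D3(BJ)/def2-SVP in the gas phase. The third level gives a reaction energy of 20.5 kcal/mol in electronic energy between the minima at the two ends of the path at M06-2X/def2-TZVP//B3LYP-D3(BJ)/def2-SVP in the gas phase.

How much does the barrier move against the geometry's own level? For the dispersion term, at B3LYP-D3(BJ)/def2-SVP, in electronic energy, the D3(BJ) dispersion term moves the barrier, counted from the minimum at the reactant end of the path, by 0.7 kcal/mol, which counts as about the same. For the other functional, going from B3LYP-D3(BJ)/def2-SVP to M06-2X/def2-TZVP//B3LYP-D3(BJ)/def2-SVP, in electronic energy in the gas phase, raises the barrier, counted from the minimum at the reactant end of the path, by 2.4 kcal/mol.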